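Let us read what is drawn. On one side we have `[H]/[N:1]=[CH:6]/N`: the imine nitrogen N1 is double-bonded to C6, and C6 carries an amino group and one hydrogen. On the other side we have `C[CH:5](C)[CH2:9]N`: C5 bears two methyl groups and the hydrogen H5, and its neighbour C9 bears an amino group and the hydrogen H9. The products are `C[C:5](C)=[CH:9]N` and `N[CH2:6][NH2:1]`. Comparing the two sides, C6-H9 forms and N1-H5 forms, while H9-C9 breaks and H5-C5 breaks. C5-C9 rises to a double bond, and C6-N1 drops to a single bond. At the transition state the reacting atoms form a ring of six atoms.

What would one say without a computer? The forecaster reasoned that weakening two strong bonds from carbon to hydrogen at once should be costly, and that the new double bond would be only partly built at the saddle point. The forecaster thought the amino group on C9 would give H9 hydride-like character toward C6. It reasoned that the two methyl groups on C5 would help H5 leave proton-like toward a basic N1, but it was probably mistaken about the methyl groups, which are donors and usually make a C-H bond less acidic. The forecaster expected the loss of conjugation in the acceptor to keep the barrier high all the same. It also expected both hydrogens to sit roughly in the middle between their partners, with N1-H5 somewhat further along than H9-C9.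

The energies are electronic energies at B3LYP-D3/TZVP in the gas phase, each side as the set optimised it, each molecule on its own: the energies and the saddle point come from the RGD1 data set, which assigned the saddle point to this reaction with a trained classifier and reports no path followed from it at a DFT level. Ours are the bond orders (Wiberg, IAO basis) and the IAO charges, at B3LYP-D3(BJ)/def2-SVP on the set's geometries.

We look at the ring of reacting atoms now, and the optimised saddle point has 1.40 Å for C6-H9 and 1.22 Å for N1-H5 and 1.33 Å for H9-C9 and 1.47 Å for H5-C5 at the transition state. For the bond to nitrogen, the forecast of 1.28 Å for N1-H5 was 0.06 Å too long, which counts as a hit. The forecast of 1.34 Å for H9-C9 was 0.01 Å too long, which counts as a hit.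

How far has each bond come? On the H5 side, N1-H5 stands at 61% of its change in bond order, and H5-C5 stands at 63% of its change in bond order. On the H9 side, C6-H9 stands at 45% of its change in bond order, and H9-C9 stands at 47% of its change in bond order. Among the two forming bonds, N1-H5 is further along than C6-H9 at the transition state; among the two breaking ones, at the transition state, H9-C9 is less advanced than H5-C5. Concerning the pair that links the two hydrogens, the blind forecast that N1-H5 would be further along than H9-C9 at the transition state has the numbers leaning in its favour: they put N1-H5 ahead, though not by enough on every measure for a firm call. Over the whole ring, on average the four forming and breaking bonds stand at 54% of their change in bond order at the transition state, and the saddle point is central.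

Now the energies. The calculation finds a 52.7 kcal/mol barrier above the separate reactants. On that height, the blind forecast of 46.0 kcal/mol for the barrier was 6.7 kcal/mol too low. The two sides differ by a 9.5 kcal/mol reaction energy. For the way back we have a reverse barrier of 43.2 kcal/mol above the separate products.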